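`Fc1ccccc1[CH2:6][CH2:5][O:9][CH:8]=[O:4]>>[OH:4][CH:8]=[O:9].Fc1ccccc1[CH:6]=[CH2:5]`

`COC(=O)c1ccc([CH2:6][CH2:5][O:9][CH:8]=[O:4])cc1>>COC(=O)c1ccc([CH:6]=[CH2:5])cc1.[O:9]=[CH:8][OH:4]`

The two reactions drawn here belong to one class: read from left to right, each is an ester pyrolysis (syn elimination of an acid from a carboxylic or carbonic ester).

Both reactions share the same core of six atoms. The 2-fluorophenyl member and the 4-(methoxycarbonyl)phenyl member are each a formate ester. The formyl carbon C8 carries the carbonyl oxygen O4 and the ester oxygen O9; O9 is bonded to the methylene carbon C5, and C5 is bonded to C6, a second methylene carbon that bears an aromatic ring and the hydrogen H6. In one step, H6-O4 forms, H6-C6 breaks and C5-O9 breaks. C6-C5 rises to a double bond, O9-C8 rises to a double bond and C8-O4 drops to a single bond. At the transition state the reacting atoms form a ring of six atoms: O4, C8, O9, C5, C6 and H6.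

The one group that changes is the aromatic group on C6, a reacting atom that loses its bond to H6. In the 2-fluorophenyl member, a fluorine stands on the ring carbon next to the one bonded to C6. In the 4-(methoxycarbonyl)phenyl member, a methyl ester group stands on the ring carbon opposite the one bonded to C6. Each reaction gives formic acid, built from H6, O4, C8 and O9, and a styrene whose vinyl group is C6 and C5, with the aromatic group of its member still in place.

One set of geometries, from B3LYP-D3(BJ)/def2-SVP, serves both levels; either member's barrier starts from the reactant at its lowest located minimum; electronic energy and the gas phase apply to every barrier here; at 1.0 kcal/mol or less a gap counts as too close to call.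

For the 2-fluorophenyl member the barrier at M06-2X/def2-TZVP is 52.9 kcal/mol, for the 4-(methoxycarbonyl)phenyl member it is 51.3 kcal/mol; the 4-(methoxycarbonyl)phenyl member's is the lower by 1.6 kcal/mol.

At ωB97M-V/def2-TZVP the barrier is 51.3 kcal/mol for the 2-fluorophenyl member and 49.8 kcal/mol for the 4-(methoxycarbonyl)phenyl member, a gap of 1.5 kcal/mol with the 4-(methoxycarbonyl)phenyl member as the lower.

Going from M06-2X/def2-TZVP to ωB97M-V/def2-TZVP, the barrier of the 2-fluorophenyl member moves by -1.6 kcal/mol, that of the 4-(methoxycarbonyl)phenyl member by -1.5 kcal/mol; with its sign, as the 4-(methoxycarbonyl)phenyl member's barrier less the 2-fluorophenyl member's, the gap reads -1.6 kcal/mol and then -1.5 kcal/mol: a move of 0.1 kcal/mol.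

Among 154 counted pairs that 164 reactions of the class form, barriers move by 2.5 kcal/mol in the median, gaps by 0.3 kcal/mol, each taken without its sign; in eight of ten pairs the gap moves by 0.8 kcal/mol at most; of the 100 pairs whose gap is called at M06-2X/def2-TZVP, the order at ωB97M-V/def2-TZVP is the same in 98, the reverse in none and too close to call in 2; this pair is one of those counted.

For a further pair of this class, what the gap is at M06-2X/def2-TZVP serves as the estimate at ωB97M-V/def2-TZVP, and eight of ten stay within 0.8 kcal/mol of that; against a gap's 0.3 kcal/mol, a barrier's own median move is 2.5 kcal/mol: twice as much or more; what is counted is what the change of level does to a pair's gap, not the error of either level.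

With 0.1 kcal/mol, the move of this pair's gap lies within the allowance of 0.8 kcal/mol; and the order stands: the lower barrier is the 4-(methoxycarbonyl)phenyl member's at M06-2X/def2-TZVP and at ωB97M-V/def2-TZVP.

How often such an estimate holds was counted on some computed cases of the class; for further cases it may hold less often.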